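On seeing `c1cccc(c1)C1CC[N:2](C[C@H](CC)OC(=O)C)CC1.C([CH2:9][Cl:3])(=O)NC>>CC[C@@H](C[N@+:2]1([CH2:9]C(=O)NC)CC[C@H](c2ccccc2)CC1)OC(C)=O.[Cl-:3]`, the forecaster thought first of two neutral partners that would have to separate charge, with nothing outside the molecules to stabilise the growing ion pair. In kind, the step is an SN2 attack on an alkyl halide by a tertiary amine. The substrate contains a ring of six atoms, one of them nitrogen, and a phenyl group stands on the ring carbon opposite that nitrogen. N2 is the ring nitrogen; besides its two ring carbons it bears a side chain whose next carbon holds an acetate group and an ethyl group. In the chloroacetamide, C9 is a methylene carbon between Cl3 and the amide carbonyl carbon. N2-C9 forms and C9-Cl3 breaks, so N2 carries a formal positive charge in the product and Cl3 appears as chloride.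

The forecaster expected the carbonyl beside C9 to make that carbon more electrophilic and to stabilise the breaking bond through its acceptor orbital. It reasoned that the amide hydrogen could turn toward the departing chloride and hold it. The forecaster thought the basic nitrogen would help too. Against this, it expected the three carbon substituents on N2 to hinder the approach. The forecaster assumed that attractions between the partners would be partly lost at the transition state, which would raise the barrier. On balance the barrier should lie below that of an unactivated small amine with methyl chloride. C9-Cl3 was expected to stretch well beyond its normal length as the amide hydrogen pulled chloride away. N2-C9 should stay clearly longer than a finished ammonium bond. The forecaster reasoned that the substituents on N2 and the activated carbon would keep it somewhat longer than with a small amine.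

The source of both energies and geometries is the neural network potential OrbMol v2. Throughout, barriers count from the complex of both partners, as gas-phase electronic energy, if nothing else is said. How high is the step? The calculation arrives at a barrier of 27.4 kcal/mol. The blind guess of 21.0 kcal/mol for the barrier ended up 6.4 kcal/mol too low. The path began from one initial conformer.

Charges and Wiberg bond orders are those of GFN2-xTB. How far has each bond come at the transition state? The structure there carries a C9-Cl3 bond order of 0.50 at the transition state and an N2-C9 bond order of 0.36.

Now the distances. The reactant shows C9-Cl3 of length 1.79 Å at the reactant end. The saddle point has C9-Cl3 at 2.32 Å in the transition state, and the forecast of 2.35 Å for C9-Cl3 turned out 0.03 Å too long. The product of the step shows N2-C9 at 1.50 Å at the path's product end. The optimised saddle point shows N2-C9 at 2.04 Å at the saddle point, and the forecast of 2.00 Å for N2-C9 proved 0.04 Å too short. The potential was trained to match ωB97M-V in def2-TZVPD.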